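The bonds to keep straight in `FC(F)(F)c1ccc([C@@H:1]2[CH2:4][CH:3]=[N:7]2)cc1>>FC(F)(F)c1ccc(/[CH:1]=[N:7]/[CH:3]=[CH2:4])cc1` are C4-C1, C4-C3, N7-C1 and C3-N7. C4-C1 breaks. C4-C3 rises to a double bond, N7-C1 rises to a double bond, and C3-N7 drops to a single bond. Going round the drawn four-membered ring: C1, C4, C3, N7, and back to C1. C1 carries one hydrogen and a phenyl ring with a trifluoromethyl group para to the attachment, and that group is untouched in the drawing. C3 carries one hydrogen, C4 two. So one connection is lost, none is made, and the open chain C1, N7, C3, C4 is what remains, with C4 as a terminal methylene. Outside the phenyl ring, the drawn reactant has one double bond and the product has two, one on each side of N7.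

As drawn, from left to right, this step is a four-electron ring opening of a 1-azetine.

For these notes, the saddle point and the minima on both sides were optimised at B3LYP-D3(BJ)/def2-SVP in gas phase, and every other level here is a single point on those geometries. Open questions: how high is the barrier, what is the energy of the product against the reactant, and how far do those numbers differ from level to level?

Convention, once: barriers are counted from the reactant at its lowest located minimum; unless something else is named they are given in electronic energy, in the gas phase, at B3LYP-D3(BJ)/def2-SVP. For the climb to the saddle point the calculation gives a barrier in electronic energy above the reactant at its lowest located minimum at B3LYP-D3(BJ)/def2-SVP in the gas phase that comes to 26.4 kcal/mol. Alongside it stands a -15.2 kcal/mol reaction energy in electronic energy between the separate, relaxed molecules of the two sides at B3LYP-D3(BJ)/def2-SVP in the gas phase.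

Now the other levels, one at a time, with the same basis set to start: B3LYP/def2-SVP. This single point yields a barrier in electronic energy above the reactant at its lowest located minimum at B3LYP/def2-SVP//B3LYP-D3(BJ)/def2-SVP in the gas phase that comes to 26.2 kcal/mol. For the two sides of the arrow there is a -16.4 kcal/mol reaction energy in electronic energy between the separate, relaxed molecules of the two sides at B3LYP/def2-SVP//B3LYP-D3(BJ)/def2-SVP in the gas phase. Going from B3LYP-D3(BJ)/def2-SVP to B3LYP/def2-SVP//B3LYP-D3(BJ)/def2-SVP, in electronic energy in the gas phase, moves the barrier, counted from the reactant at its lowest located minimum, by 0.3 kcal/mol, which counts as about the same.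

Next in line, one basis set after another: B3LYP-D3(BJ)/def2-TZVP. Here the step has a barrier in electronic energy above the reactant at its lowest located minimum at B3LYP-D3(BJ)/def2-TZVP//B3LYP-D3(BJ)/def2-SVP in the gas phase that comes to 25.0 kcal/mol. Its partner number is a -16.3 kcal/mol reaction energy in electronic energy between the separate, relaxed molecules of the two sides at B3LYP-D3(BJ)/def2-TZVP//B3LYP-D3(BJ)/def2-SVP in the gas phase. Going from B3LYP-D3(BJ)/def2-SVP to B3LYP-D3(BJ)/def2-TZVP//B3LYP-D3(BJ)/def2-SVP, in electronic energy in the gas phase, lowers the barrier, counted from the reactant at its lowest located minimum, by 1.4 kcal/mol.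

The remaining level brings another functional and another basis set at once: ωB97X-D/6-311+G(d,p). On the same structures the ring opening shows a barrier in electronic energy above the reactant at its lowest located minimum at ωB97X-D/6-311+G(d,p)//B3LYP-D3(BJ)/def2-SVP in the gas phase that comes to 31.4 kcal/mol. The two sides of the arrow come with a -8.0 kcal/mol reaction energy in electronic energy between the separate, relaxed molecules of the two sides at ωB97X-D/6-311+G(d,p)//B3LYP-D3(BJ)/def2-SVP in the gas phase. Going from B3LYP-D3(BJ)/def2-SVP to ωB97X-D/6-311+G(d,p)//B3LYP-D3(BJ)/def2-SVP, in electronic energy in the gas phase, raises the barrier, counted from the reactant at its lowest located minimum, by 5.0 kcal/mol.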